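`CC(=O)[N-:6]/[N+:4](C)=[N:9]/C.C[C:1]#[CH:8]>>CC(=O)[N:6]1[N:4](C)[N:9](C)[CH:8]=[C:1]1C`

`CC(=O)[N-:6]/[N+:4](C)=[N:9]/C.Cl[C:1]#[CH:8]>>CC(=O)[N:6]1[N:4](C)[N:9](C)[CH:8]=[C:1]1Cl`

The pair shown is made of two reactions of a single class: each time, from left to right as drawn, a 1,3-dipolar cycloaddition of an azimine to an alkyne.

The methyl member and the chloro member have the same azimine on the left-hand side: a chain of three nitrogen atoms, N6, N4 and N9, in which N6 carries an acetyl group and the formal negative charge, N4 carries a methyl group and the formal positive charge, and N9 carries a methyl group. A double bond joins N4 and N9. Beside the azimine stands a terminal alkyne with the triple bond C8-C1, and C8 bears hydrogen. The right-hand side of each reaction is one uncharged molecule with a ring of five atoms: N6, N4, N9, C8 and C1. Two bonds are new there, N9-C8 and N6-C1. N9-N4 drops to a single bond, C8-C1 drops to a double bond, and the two formal charges are gone. The one group that is changed is a methyl group in the methyl member and a chlorine atom in the chloro member. On the left-hand side it sits on C1, an alkyne carbon whose bonds change. On the right-hand side it sits on C1 again, directly on the ring atom that carries the new bond N6-C1.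

What is compared throughout is the electronic reaction energy in the gas phase; the same structures, those optimised at B3LYP-D3(BJ)/def2-SVP, are used at both levels; right-hand side less left-hand side, taken between the separate, relaxed molecules of the two sides: that is either member's reaction energy; lower means further towards the negative; at 1.0 kcal/mol or less apart, two reaction energies are too close to call.

The reaction energies at B3LYP-D3(BJ)/def2-SVP are -66.0 kcal/mol (the methyl member) and -67.7 kcal/mol (the chloro member), so that the chloro member lies 1.7 kcal/mol lower.

Taken at B3LYP-D3(BJ)/def2-TZVP, the reaction energy is -56.0 kcal/mol in the methyl member's case and -58.4 kcal/mol in the chloro member's: the chloro member is lower in reaction energy by 2.4 kcal/mol.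

Subtracting the methyl member's reaction energy from the chloro member's gives the energy of a formal exchange: the chloro member's reaction forwards, the methyl member's backwards.

The step from B3LYP-D3(BJ)/def2-SVP to B3LYP-D3(BJ)/def2-TZVP changes the reaction energy of the methyl member by +10.0 kcal/mol and that of the chloro member by +9.3 kcal/mol; the difference reads -1.7 kcal/mol at B3LYP-D3(BJ)/def2-SVP and -2.4 kcal/mol at B3LYP-D3(BJ)/def2-TZVP and so changes by 0.7 kcal/mol.

For 590 counted pairs from 390 reactions of the class, the median sizes are 9.5 kcal/mol for the shift of a reaction energy and 1.1 kcal/mol for the change of a difference; in eight pairs out of ten the change stays at 1.8 kcal/mol or less; for the 463 pairs that can be ranked at B3LYP-D3(BJ)/def2-SVP, the ranking at B3LYP-D3(BJ)/def2-TZVP is the same in 425, reversed in none and too close to call in 38; the pairs counted for the class include this pair.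

On a further pair from this class, no correction is applied: the difference at B3LYP-D3(BJ)/def2-SVP is taken over at B3LYP-D3(BJ)/def2-TZVP, and eight times out of ten that misses by 1.8 kcal/mol or less; the ranking is kept in 425 of 463 ranked pairs; a difference changes by 1.1 kcal/mol in the median, a reaction energy on its own shifts by 9.5 kcal/mol: at least twice as much; agreement between the two settings is counted; the accuracy of either level is a separate matter.

In this pair the difference changes by 0.7 kcal/mol, within the rule's 1.8 kcal/mol; the chloro member stays the lower member, at B3LYP-D3(BJ)/def2-SVP and at B3LYP-D3(BJ)/def2-TZVP.

How often such an estimate holds was counted on some computed cases of the class; for further cases it may hold less often.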